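What sits on or next to the reacting atoms, as drawn? The reactant is `COC(=O)c1ccc([CH2:6][C:1][Cl:9])cc1`, and the product is `COC(=O)c1ccc(/[CH:6]=[CH:1]\[Cl:9])cc1`. In the reactant, C1 has two neighbours, C6 and Cl9, and carries no hydrogen: it is the carbene carbon. Beside it stands C6, a methylene carbon that bears H6, one further hydrogen and a benzene ring. A methyl ester group sits on that ring, para to C6.

The step drawn here, read from left to right, is a 1,2-shift of hydrogen in a singlet carbene.

What is the molecule on the product side? It is a chloroalkene, with the same ring on one alkene carbon and chlorine on the other.

Which bonds are new and which are gone? H6-C1 is new on the product side, and H6-C6 is gone: H6 passes from C6 to C1. C6-C1, drawn single in the reactant, rises to a double bond.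

What stands at each end of that double bond? C6 bears the ring and one hydrogen, and C1 bears the former H6 and Cl9. The drawing places Cl9 and the ring cis across C6-C1.

The geometries come from B3LYP-D3(BJ)/def2-SVP and stay the same at both levels; each reaction energy is taken between the reactant and the product, each at its lowest located minimum; the comparison is of electronic energies in the gas phase. At B3LYP-D3(BJ)/def2-SVP this step's reaction energy is -64.4 kcal/mol; at ωB97M-V/def2-TZVP it is -59.0 kcal/mol: a shift of +5.4 kcal/mol. For this class (117 counted steps), the median shift is +3.7 kcal/mol and eight of ten fall between +2.6 kcal/mol and +5.4 kcal/mol; this step, one of those counted, lies at the upper end of that span. As to a further step of the class, its reaction energy at B3LYP-D3(BJ)/def2-SVP plus 3.7 kcal/mol stands for the one at ωB97M-V/def2-TZVP, with a margin of 1.7 kcal/mol, that span's farthest reach from its median; what the margin covers is the shift's spread among the counted steps, not the error of either level. For this step the rule yields -64.4 kcal/mol plus 3.7 kcal/mol, that is -60.7 kcal/mol; the calculation at ωB97M-V/def2-TZVP has -59.0 kcal/mol; the difference, 1.7 kcal/mol, is inside the margin.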